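Notes to self on a four-atom exchange. The forecaster could see the structures, the bonds that change, the level and the medium, and it saw no number from the calculation. I start from the same place.

The step as drawn: `C[CH3:3].C=[C:5](C)[NH2:9]>>C=[C:5](C)[CH2:3]C.[NH3:9]`. Partner A is `C[CH3:3]`, which bears C3 and H3, and partner B is `C=[C:5](C)[NH2:9]`, which bears C5 and N9. Partner A is a saturated chain of two carbons, and C3 carries H3. Partner B has a double bond from a terminal methylene to C5, and C5 also bears a methyl group and the amino nitrogen N9. Two bonds form, C5-C3 and N9-H3, and two break, C3-H3 and C5-N9. In the product C3 stands on C5 where N9 stood, the double bond at C5 stays as drawn, and N9 leaves carrying H3 as ammonia. At the transition state the reacting atoms form a ring of four atoms.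

The forecaster reasoned, mistakenly, that nothing in the structures offered a polar handle, when the amino group of partner B does offer one. It reasoned that C3-H3 would be about as unreactive as a bond gets, with nothing at C3 to stabilise a carbanion or a radical. It argued that conjugation of the nitrogen lone pair with the double bond would strengthen C5-N9, so both breaking bonds should be strong. The forming bonds should be strong too, so the forecaster expected a step near thermoneutral. The forecaster pictured an orbitally unfavourable four-membered arrangement, and it thought the hydrogen would have to pass between two centres there. The forecaster concluded with a figure for the barrier above the complex of the two partners. It expected C5-C3 to be only partly made at the saddle point, and it expected C5-N9 to be stretched yet unbroken, with a guessed length for each. With making and breaking comparably advanced, the transition state should be central.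

Now the calculation, and the first question is how high the climb goes. Unless something else is named, an energy here is an electronic energy at ωB97M-V/def2-TZVP on geometries from B3LYP-D3(BJ)/def2-SVP in the gas phase, and a barrier is counted from the complex of the two partners. With the saddle point and the minima on both sides kept as optimised at B3LYP-D3(BJ)/def2-SVP, the barrier in electronic energy above the complex of the two partners in the gas phase comes to 88.3 kcal/mol at B3LYP-D3(BJ)/def2-SVP, 91.1 kcal/mol at M06-2X/def2-TZVP and 91.4 kcal/mol at ωB97M-V/def2-TZVP. The blind forecast of 90.0 kcal/mol for the barrier in electronic energy above the complex of the two partners at ωB97M-V/def2-TZVP//B3LYP-D3(BJ)/def2-SVP in the gas phase lies 1.4 kcal/mol under the calculated value and counts as a hit.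

Where does that energy go? Two costs and one return are worth writing down. The electronic distortion energy of partner A at B3LYP-D3(BJ)/def2-SVP in the gas phase, 83.7 kcal/mol, is larger than that of partner B, 19.6 kcal/mol. Against those costs stands an electronic interaction energy of -18.4 kcal/mol between the two distorted partners at the transition state at B3LYP-D3(BJ)/def2-SVP in the gas phase. On the orbital side, the gap from the HOMO of partner A to the LUMO of partner B at B3LYP-D3(BJ)/def2-SVP, 10.3 eV, is larger than the gap from the HOMO of partner B to the LUMO of partner A at B3LYP-D3(BJ)/def2-SVP, 7.2 eV.

Next, the geometry, one bond at a time. The new carbon-carbon bond comes out as C5-C3 at 1.51 Å at the product end of the path. The optimised saddle point has C5-C3 at 2.31 Å at the transition state. The forecast of 2.15 Å for C5-C3 is 0.16 Å shorter than the calculated value.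

On the nitrogen side, the path starts from C5-N9 at 1.39 Å at the reactant end of the path. The saddle point has C5-N9 at 1.50 Å at the transition state. The forecast of 1.95 Å for C5-N9 is 0.45 Å longer than the calculated value.

For H3, the path starts from C3-H3 at 1.10 Å at the reactant end of the path and finishes with N9-H3 at 1.02 Å at the product end of the path. In the saddle point the two contacts to this atom are C3-H3 at 1.93 Å at the transition state and N9-H3 at 1.07 Å.

Lengths alone leave open how far each bond has come, so on to the electrons. By bond order is meant the Wiberg bond order in the IAO basis, by charge the IAO charge, at B3LYP-D3(BJ)/def2-SVP. Partner A has taken up 0.15 e of charge at the transition state, and partner B has given up 0.15 e of charge at the transition state. The two atoms that end up bonded to each other begin as H3 with a charge of 0.13 e at the reactant end of the path and N9 with a charge of -0.49 e. The saddle point then has H3 with a charge of 0.29 e at the transition state and N9 with a charge of -0.33 e.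

Bond orders next. The bond order of N9-H3 at the transition state, 0.73, is larger than that of C5-C3, 0.32, and the bond order of C3-H3 at the transition state, 0.11, is smaller than that of C5-N9, 0.89. C3-H3 stands at 88% of its change in bond order at the transition state, and N9-H3 stands at 77% of its change in bond order. C5-C3 stands at 31% of its change in bond order, and C5-N9 stands at 22% of its change in bond order.

As for the sequence, along the path the bonds change in one stage, and along the path C3-H3 and N9-H3 change together. Along the path C5-N9 lags behind C5-C3.

Last question: where on the path does the saddle point stand? On average the four forming and breaking bonds stand at 54% of their change in bond order at the transition state. The blind forecast that the transition state would be central holds: the saddle point is central.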